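In `Br/[CH:9]=[CH:4]/[CH:3]=[CH2:7].O=C[CH:2]=[CH2:1]>>O=C[C@H:2]1[CH2:7][CH:3]=[CH:4][C@H:9](Br)[CH2:1]1`, the bonds to be made join C7 to C2 and C9 to C1.

The step drawn here, read from left to right, is a Diels-Alder reaction.

The left side holds two open-chain molecules. The diene `[CH2:7]=[CH:3]/[CH:4]=[CH:9]/Br` is a chain of four carbons in the order C7, C3, C4, C9, with double bonds at C7-C3 and C4-C9 and a bromine atom on C9. The dienophile `[CH2:1]=[CH:2]C=O` is propenal, with a double bond at C2-C1 and a formyl group on C2. The right side holds one molecule, `O=C[C@H:2]1[CH2:7][CH:3]=[CH:4][C@H:9](Br)[CH2:1]1`, with a six-membered carbon ring in the order C2, C7, C3, C4, C9, C1. No bonded pair of atoms separates: C7-C3, C4-C9 and C2-C1 each drops to a single bond, and C3-C4 rises to a double bond. In the ring, C7 and C1 are methylene carbons, while C2 bears the formyl group and C9 the bromine atom; both C2 and C9 are drawn as stereocentres, with C1 between them.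

Only the level of the energy changes: the geometries are those of B3LYP-D3(BJ)/def2-SVP; by reaction energy is meant the difference between the separate, relaxed molecules of the two sides; all energies are electronic energies in the gas phase.

From M06-2X/def2-TZVP to ωB97M-V/def2-TZVP this step's reaction energy goes from -46.3 kcal/mol to -48.2 kcal/mol; the shift is -1.9 kcal/mol.

For this class (4,069 counted steps), the shift has its median at -2.7 kcal/mol; -4.1 kcal/mol to -1.8 kcal/mol holds eight of ten; among those counted, this step lies inside that span.

For a further step of this class, take 2.7 kcal/mol off the value at M06-2X/def2-TZVP, and the result estimates its reaction energy at ωB97M-V/def2-TZVP; the margin is 1.4 kcal/mol (how far the span above reaches from its median); the margin tells how well the one level can stand in for the other in this class, not how accurate either is.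

For this step the rule yields -46.3 kcal/mol less 2.7 kcal/mol, that is -49.0 kcal/mol; the calculation at ωB97M-V/def2-TZVP has -48.2 kcal/mol, a gap of 0.8 kcal/mol, inside the margin.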